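`C[N:5]=[C:6]=O.O[CH:3]=[O:1]`

The bonds that change here join N5, C6, C3 and O1, labelled in the reaction as drawn: `C[N:5]=[C:6]=O.O[CH:3]=[O:1]>>C[N:5]1[C:6](=O)[O:1][C@@H:3]1O`. A carbon-nitrogen bond forms, a carbon-oxygen bond forms, a carbon-nitrogen double bond becomes a single bond and a carbon-oxygen double bond becomes a single bond: this step and the other members of its class, steps that start from two molecules, taken from a public data set and computed anew, share this pattern of bonds. The sorting looks at the changing bonds and at which of them share an atom, at nothing beyond in the molecules; the members hold up to 9 non-hydrogen atoms. One molecule is methyl isocyanate: N5 carries the methyl group and a double bond to C6, and C6 carries a second double bond, to a terminal oxygen. The other is formic acid: C3 carries a hydrogen, a hydroxyl group and a double bond to O1. N5-C3 forms, between the nitrogen of the isocyanate and the carbon of the acid. C6-O1 forms, between the central carbon of the isocyanate and the doubly bonded oxygen of the acid. C3-O1 drops to a single bond, and N5-C6 drops to a single bond. Each molecule contributes two atoms to what is new in the product: a four-membered ring that runs N5, C6, O1, C3. N5 now bears the methyl group, C6 and C3, all through single bonds. C6 bears N5, O1 and its exocyclic carbonyl oxygen. O1 links C6 to C3. C3 bears N5, O1, a hydrogen and a hydroxyl group, and it is drawn as a stereocentre with one defined configuration. Measured from the separated molecules, the two barriers share one level, B3LYP-D3(BJ)/def2-SVP, which also gave geometries and harmonic frequencies; each gas counts as ideal, 1 atm, 298.15 K; in this class two molecules meet at the saddle point. To reach a free energy of activation the electronic barrier is corrected for zero-point energy, for thermal enthalpy and, through minus the temperature times its change, for entropy. This step's barrier goes from 30.6 kcal/mol in electronic energy to 43.2 kcal/mol in free energy: by +12.6 kcal/mol. By itself the entropy term is +12.3 kcal/mol: two molecules that moved freely are one unit at the saddle point, and that motion is now vibration. Four in five of 46 counted steps of the class show a correction from +12.8 kcal/mol to +15.1 kcal/mol, median +14.1 kcal/mol; this step's correction lies under that range. With only the electronic barrier of a further step in hand: add 14.1 kcal/mol, keep 1.3 kcal/mol as margin; at least four of five counted steps lay inside. Here: 30.6 kcal/mol plus 14.1 kcal/mol makes 44.7 kcal/mol, against 43.2 kcal/mol computed: 1.5 kcal/mol apart, outside the margin.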